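Notes to self on `C#C[C@@H]1[NH:3][CH2:1]1>>C#C[C@@H]1[NH2+:3][CH-:1]1`. The ring in which the bonds change has three atoms at the saddle point: C1, N3 and H1. C1 and N3 are already neighbours in the aziridine ring of `C#C[C@H]1[CH2:1][NH:3]1`, and H1 sits on C1. The hydrogen hops across to the adjacent nitrogen. C1-H1 breaks. N3-H1 forms. Nothing else in the drawn skeleton changes: the ethynyl group stays on the other ring carbon, and the small ring itself stays closed.

Formal charges in `C#C[C@H]1[CH-:1][NH2+:3]1` follow from counting. N3 now carries two hydrogens plus its two ring bonds, so it is drawn as a cation. C1 keeps one hydrogen and a lone pair, so it is drawn as a carbanion. The charges stand on neighbouring atoms.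

Geometries were all found at B3LYP-D3(BJ)/def2-SVP; the other two levels are single points on those structures. Questions to keep in mind: how high is the climb to the saddle point, and how much does that number move when the level changes?

Convention for these notes: what follows is electronic energy at B3LYP-D3(BJ)/def2-SVP in the gas phase wherever nothing else is named, with each barrier counted from the minimum at the reactant end of the path.

For the hop of H1 the calculation gives a barrier in electronic energy above the minimum at the reactant end of the path at B3LYP-D3(BJ)/def2-SVP in the gas phase that comes to 69.5 kcal/mol. Next level in line, again for the climb, the calculation gives a barrier in electronic energy above the minimum at the reactant end of the path at M06-2X/def2-TZVP//B3LYP-D3(BJ)/def2-SVP in the gas phase that comes to 70.8 kcal/mol. The third level yields a barrier in electronic energy above the minimum at the reactant end of the path at ωB97M-V/def2-TZVP//B3LYP-D3(BJ)/def2-SVP in the gas phase that comes to 68.4 kcal/mol.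

Now the energy of the charge-separated product against the starting aziridine. At the geometry's own level the calculation gives a reaction energy in electronic energy between the minima at the two ends of the path at B3LYP-D3(BJ)/def2-SVP in the gas phase that comes to 53.7 kcal/mol. The second level yields a reaction energy in electronic energy between the minima at the two ends of the path at M06-2X/def2-TZVP//B3LYP-D3(BJ)/def2-SVP in the gas phase that comes to 52.9 kcal/mol. The third yields a reaction energy in electronic energy between the minima at the two ends of the path at ωB97M-V/def2-TZVP//B3LYP-D3(BJ)/def2-SVP in the gas phase that comes to 52.0 kcal/mol.

Finally the shifts in the climb, same order of levels. According to the calculation, going from B3LYP-D3(BJ)/def2-SVP to M06-2X/def2-TZVP//B3LYP-D3(BJ)/def2-SVP, in electronic energy in the gas phase, raises the barrier, counted from the minimum at the reactant end of the path, by 1.3 kcal/mol. For the other single point, going from B3LYP-D3(BJ)/def2-SVP to ωB97M-V/def2-TZVP//B3LYP-D3(BJ)/def2-SVP, in electronic energy in the gas phase, lowers the barrier, counted from the minimum at the reactant end of the path, by 1.1 kcal/mol.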